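Same in both reactions: the atoms that react, and how they are joined. The cyano member: `C[C:3](=[CH2:5])[C-:8](C#N)[N+:9](C)=[CH2:6]>>C[C:3]1=[C:8](C#N)[N:9](C)[CH2:6][CH2:5]1`. The propyl member: `CCC[C-:8]([C:3](C)=[CH2:5])[N+:9](C)=[CH2:6]>>CCC[C:8]1=[C:3](C)[CH2:5][CH2:6][N:9]1C`.

Reading the labels: C3 carries a methyl group and is double-bonded to the methylene end C5. N9 carries a methyl group and is double-bonded to the methylene end C6. C8 links C3 and N9 and holds the formal minus charge, while N9 holds the formal plus. C6-C5 forms, and that closes a five-membered ring of C3, C8, N9, C6 and C5. As drawn, C3-C5 drops to a single bond, N9-C6 drops to a single bond, and C8-C3 rises to a double bond.

What differs is one group, the one on C8: cyano in one member, propyl in the other. C8 is neither end of C6-C5. It stands next to C3 and N9, the neighbours of C5 and C6. It is one end of C8-C3, though, so the group sits directly on an atom whose bond to C3 gains double-bond character.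

Open questions: how high is the barrier with each group on C8, and where does each step end?

Convention for these notes: unless the sentence names something else, read every energy as electronic energy at ωB97M-V/def2-TZVP on geometries from B3LYP-D3(BJ)/def2-SVP in the gas phase and every barrier as measured from the reactant at its lowest located minimum. In the calculation, going from the propyl member to the cyano member raises the barrier in electronic energy above the reactant at its lowest located minimum at ωB97M-V/def2-TZVP//B3LYP-D3(BJ)/def2-SVP in the gas phase by 4.2 kcal/mol, from 8.2 kcal/mol to 12.4 kcal/mol.

Now the transition state of each member. The bond orders are of Wiberg's kind, in the IAO basis, at B3LYP-D3(BJ)/def2-SVP. The bond to ask about is C6-C5, the one that forms. How far has it come in each member? The share of its change in bond order that C6-C5 has made at the transition state of the propyl member, 27%, is smaller than that at the transition state of the cyano member, 34%. And where does the transition state stand along the path? The transition state is early in both members.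

The other end of the path is the product, with its closed ring. In the calculation, the reaction energy in electronic energy between the reactant and the product, each at its lowest located minimum at ωB97M-V/def2-TZVP//B3LYP-D3(BJ)/def2-SVP in the gas phase for the cyano member, -41.7 kcal/mol, is higher than that for the propyl member, -51.8 kcal/mol.

Last, a second pair of barriers to set beside those: the barrier in electronic energy above the reactant at its lowest located minimum at B3LYP-D3(BJ)/def2-SVP in the gas phase for the propyl member, 8.8 kcal/mol, is lower than that for the cyano member, 12.4 kcal/mol.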